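`Br[c:1]1o[cH:5][cH:8][cH:3]1.COC(=O)[C:9](Cl)=[CH2:2]`

The bonds of this step change within a ring of six atoms: C1, C3, C8 and C5 of the bromofuran `Br[c:1]1[cH:3][cH:8][cH:5]o1`, and C2 and C9 of the chloroacrylate `[CH2:2]=[C:9](Cl)C(=O)OC`. As drawn, C1-C2 forms and C5-C9 forms. C1 bears the bromine, and C9 bears both the chlorine and the ester group. Within the furan, C1-C3 drops to a single bond and C8-C5 drops to a single bond, while C3-C8 rises to a double bond. In the alkene, C2-C9 drops to a single bond. The product is the oxygen-bridged bicycle `COC(=O)[C@]1(Cl)C[C@@]2(Br)C=C[C@@H]1O2`, and the saddle point located for it has the exo shape, with the acrylate s-cis.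

How high is the barrier of this one saddle point? From where is it counted, and what does each level of theory make of the same geometries? A convention comes before any value: barriers are counted from the separated molecules; unless something else is named they are given in electronic energy, in the gas phase, at ωB97M-V/def2-TZVP//B3LYP-D3(BJ)/def2-SVP.

On that convention the calculation finds a barrier of 18.8 kcal/mol in electronic energy above the separated molecules at ωB97M-V/def2-TZVP//B3LYP-D3(BJ)/def2-SVP in the gas phase.

The starting point of the count is the next matter. With the other starting point the same saddle point has a barrier of 24.5 kcal/mol in electronic energy above the complex of the two partners at ωB97M-V/def2-TZVP//B3LYP-D3(BJ)/def2-SVP in the gas phase. For the geometry's own level, counted from the complex of the two partners the barrier in electronic energy at B3LYP-D3(BJ)/def2-SVP in the gas phase is 8.2 kcal/mol higher than counted from the separated molecules. One caution: in a basis of this size each partner borrows the other's basis functions once the two are close, which lowers the complex and the transition state by a few kcal/mol against the separated molecules (basis-set superposition).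

The level of theory comes next. In this comparison, with the saddle point and the minima on both sides kept as optimised at B3LYP-D3(BJ)/def2-SVP, the barrier in electronic energy above the separated molecules in the gas phase comes to 14.3 kcal/mol at B3LYP-D3(BJ)/def2-SVP, 23.8 kcal/mol at B3LYP/6-31G(d), 13.6 kcal/mol at B3LYP-D3(BJ)/6-31G(d), 18.2 kcal/mol at B3LYP-D3(BJ)/def2-TZVP and 18.8 kcal/mol at ωB97M-V/def2-TZVP. Set against the geometry's own level one at a time, in electronic energy in the gas phase, the change from B3LYP-D3(BJ)/def2-SVP to B3LYP/6-31G(d)//B3LYP-D3(BJ)/def2-SVP raises the barrier, counted from the separated molecules, by 9.5 kcal/mol. By the same measure, in electronic energy in the gas phase, the change from B3LYP-D3(BJ)/def2-SVP to B3LYP-D3(BJ)/6-31G(d)//B3LYP-D3(BJ)/def2-SVP moves the barrier, counted from the separated molecules, by 0.7 kcal/mol, which counts as about the same. For the triple-zeta basis, in electronic energy in the gas phase, the change from B3LYP-D3(BJ)/def2-SVP to B3LYP-D3(BJ)/def2-TZVP//B3LYP-D3(BJ)/def2-SVP raises the barrier, counted from the separated molecules, by 3.9 kcal/mol.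

The medium is treated by continuum models only. For toluene, going from the gas phase to a conductor-like polarizable continuum model of toluene at B3LYP-D3(BJ)/def2-SVP, in electronic energy, moves the barrier, counted from the separated molecules, by 0.6 kcal/mol, which counts as about the same, and going from the gas phase to the SMD (solvation model based on density) continuum model of toluene at B3LYP-D3(BJ)/def2-SVP, in electronic energy, moves the barrier, counted from the separated molecules, by 0.6 kcal/mol, which counts as about the same. For acetonitrile, going from the gas phase to a conductor-like polarizable continuum model of acetonitrile at B3LYP-D3(BJ)/def2-SVP, in electronic energy, lowers the barrier, counted from the separated molecules, by 1.2 kcal/mol. With the other model of that solvent, going from the gas phase to the SMD (solvation model based on density) continuum model of acetonitrile at B3LYP-D3(BJ)/def2-SVP, in electronic energy, lowers the barrier, counted from the separated molecules, by 1.7 kcal/mol.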